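Which bonds have to be made and broken in `C[C:9](=[O:2])[CH:7]=[C:3]=[O:10].CCOC(=O)[C:1]#[CH:8]>>CCOC(=O)[c:1]1[c:3](=[O:10])[cH:7][c:9](C)[o:2][cH:8]1`, and how high is the barrier to that change?

As drawn, from left to right, this step is a [4+2] cycloaddition of an alpha-oxoketene with an alkyne to a 4H-pyran-4-one.

Two bonds have to be made, O2-C8 and C3-C1; neither exists in the reactants. No bond drawn in the reactants is severed outright, and the remaining work lies in bonds whose order changes. O2-C9 drops to a single bond, C7-C3 drops to a single bond, C9-C7 rises to a double bond, and C8-C1 goes from a triple bond to a double bond.

The oxoketene `C[C:9](=[O:2])[CH:7]=[C:3]=[O:10]` supplies four of the ring atoms: O2, C9, C7 and C3, in that sequence along its chain. A double bond stands at each end of this chain, with the single bond C9-C7 between them. C9 bears O2 and a methyl group, C7 bears one hydrogen, and C3 is the ketene carbon, doubly bonded to both C7 and O10.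

The alkyne `[CH:8]#[C:1]C(=O)OCC` supplies the other two ring atoms through its triple bond C8-C1. C8 is the terminal carbon and bears one hydrogen, and C1 bears the ethyl ester group.

The two molecules are joined end to end: the oxygen O2 bonds to the carbon C8 with the hydrogen, and the ketene carbon C3 bonds to the carbon C1 with the ester group. The methyl group and the ethyl ester group hold no bond that changes.

What is new in the product `CCOC(=O)[c:1]1[cH:8][o:2][c:9](C)[cH:7][c:3]1=[O:10]` is a six-membered ring with O2 as its one oxygen and double bonds at C9-C7 and C8-C1. O10 stays outside this ring as the ketone oxygen on C3.

In this class two molecules meet at the saddle point; level, geometries and harmonic frequencies: B3LYP-D3(BJ)/def2-SVP; ideal gases, 298.15 K, 1 atm each; barriers count from the separated molecules.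

The Gibbs free energy of activation is the electronic barrier plus the changes in zero-point energy and thermal enthalpy, plus the entropy term, which is minus the temperature times the change in entropy.

In electronic energy 12.6 kcal/mol, in free energy 25.3 kcal/mol: this reaction's correction comes to +12.7 kcal/mol.

Two molecules become one unit at the saddle point, so free motion turns into vibration: the entropy term alone comes to +12.1 kcal/mol.

In the 239 reactions counted for this class the median correction is +12.7 kcal/mol, four in five from +11.4 kcal/mol to +13.9 kcal/mol; here it lies inside that range.

Adding 12.7 kcal/mol to the electronic barrier of each of these reactions gave the one in free energy to within 1.3 kcal/mol in at least four cases in five: the margin to keep.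

12.6 kcal/mol plus 12.7 kcal/mol makes 25.3 kcal/mol; computed: 25.3 kcal/mol; the gap, 0.0 kcal/mol, lies inside the margin. B3LYP-D3(BJ)/def2-SVP puts this step's electronic barrier too low: on the same geometries ωB97M-V/def2-TZVP gives 20.2 kcal/mol.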